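I need the bonds that have to be made and broken in `CC(=O)c1ccc(-c2ccc[n:1][c:9]2[N:6]=[N+:5]=[N-:2])cc1>>CC(=O)c1ccc(-c2ccc[n:1]3[c:9]2[n:6][n:5][n:2]3)cc1`. N1-N2 is the one new bond. No bond breaks outright. C9-N6, N6-N5 and N5-N2 stay as links between the same atoms, and their order is what changes.

Now I read the atoms. N1 is the ring nitrogen. C9 is its neighbour and carries the azide chain N6, N5, N2, with N2 at the free end. So the free end reaches back to the ring nitrogen and a new ring closes. I count its atoms: N1, C9, N6, N5, N2. That makes five. The benzene ring with the acetyl group stands on the carbon next to C9, and none of its bonds is on my list.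

The step drawn here, read from left to right, is an azide-tetrazole ring closure.

I take the saddle point and the minima on both sides as optimised at B3LYP-D3(BJ)/def2-SVP. I keep those geometries from here on, and every other level is a single point on them. Three questions are open. What does each other level do to the barrier? How high is the barrier at each level? What reaction energy does each level give?

Energies are given in electronic energy at B3LYP-D3(BJ)/def2-SVP in the gas phase, unless something else is named, and a barrier is counted from the reactant at its lowest located minimum.

I take the shifts before the barriers. I begin with the basis set: going from B3LYP-D3(BJ)/def2-SVP to B3LYP-D3(BJ)/def2-TZVP//B3LYP-D3(BJ)/def2-SVP, in electronic energy in the gas phase, moves the barrier, counted from the reactant at its lowest located minimum, by 0.2 kcal/mol, which counts as about the same. Next I keep the basis set and turn to another method: going from B3LYP-D3(BJ)/def2-SVP to PBE0-D3(BJ)/def2-SVP//B3LYP-D3(BJ)/def2-SVP, in electronic energy in the gas phase, moves the barrier, counted from the reactant at its lowest located minimum, by 0.4 kcal/mol, which counts as about the same. Then I take a level that differs in method and basis set: going from B3LYP-D3(BJ)/def2-SVP to M06-2X/6-311+G(d,p)//B3LYP-D3(BJ)/def2-SVP, in electronic energy in the gas phase, raises the barrier, counted from the reactant at its lowest located minimum, by 2.5 kcal/mol. The remaining level also differs in both: going from B3LYP-D3(BJ)/def2-SVP to ωB97M-V/def2-TZVP//B3LYP-D3(BJ)/def2-SVP, in electronic energy in the gas phase, moves the barrier, counted from the reactant at its lowest located minimum, by 0.2 kcal/mol, which counts as about the same.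

Now the barriers, in the same order. I start from the optimisation itself, which gives a 19.4 kcal/mol barrier in electronic energy above the reactant at its lowest located minimum at B3LYP-D3(BJ)/def2-SVP in the gas phase. With the new basis set the step has a 19.7 kcal/mol barrier in electronic energy above the reactant at its lowest located minimum at B3LYP-D3(BJ)/def2-TZVP//B3LYP-D3(BJ)/def2-SVP in the gas phase. Then comes a 19.8 kcal/mol barrier in electronic energy above the reactant at its lowest located minimum at PBE0-D3(BJ)/def2-SVP//B3LYP-D3(BJ)/def2-SVP in the gas phase. Next comes a 21.9 kcal/mol barrier in electronic energy above the reactant at its lowest located minimum at M06-2X/6-311+G(d,p)//B3LYP-D3(BJ)/def2-SVP in the gas phase. I close this row with a 19.6 kcal/mol barrier in electronic energy above the reactant at its lowest located minimum at ωB97M-V/def2-TZVP//B3LYP-D3(BJ)/def2-SVP in the gas phase.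

That leaves the two ends of the step, the open azide and the closed ring. I write down a reaction energy of -1.3 kcal/mol in electronic energy between the separate, relaxed molecules of the two sides at B3LYP-D3(BJ)/def2-SVP in the gas phase. Beside it I set a reaction energy of -0.7 kcal/mol in electronic energy between the separate, relaxed molecules of the two sides at B3LYP-D3(BJ)/def2-TZVP//B3LYP-D3(BJ)/def2-SVP in the gas phase. Then I note a reaction energy of -5.6 kcal/mol in electronic energy between the separate, relaxed molecules of the two sides at PBE0-D3(BJ)/def2-SVP//B3LYP-D3(BJ)/def2-SVP in the gas phase. Next I note a reaction energy of -4.0 kcal/mol in electronic energy between the separate, relaxed molecules of the two sides at M06-2X/6-311+G(d,p)//B3LYP-D3(BJ)/def2-SVP in the gas phase. I finish with a reaction energy of -5.9 kcal/mol in electronic energy between the separate, relaxed molecules of the two sides at ωB97M-V/def2-TZVP//B3LYP-D3(BJ)/def2-SVP in the gas phase.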